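`Fc1ccccc1[C:5]1=[CH:9][CH2:8][N:3]=[N:6][CH2:1]1`

C8-N3 and C1-N6 are the bonds to be broken in `Fc1ccccc1[C:5]1=[CH:9][CH2:8][N:3]=[N:6][CH2:1]1>>Fc1ccccc1[C:5]([CH:9]=[CH2:8])=[CH2:1].[N:3]#[N:6]`, and no bond has to be made between atoms that start unbonded. The step drawn here, read from left to right, is a retro-Diels-Alder loss of dinitrogen from a 3,6-dihydropyridazine to a diene. The reactant `Fc1ccccc1[C:5]1=[CH:9][CH2:8][N:3]=[N:6][CH2:1]1` is a six-membered ring of four carbons and two nitrogens, joined in the sequence C5, C9, C8, N3, N6, C1 and back to C5. It holds two double bonds, C5-C9 and N3-N6. C8 and C1 are methylene carbons, each bonded to one of the two nitrogens. C9 carries one hydrogen, and C5 carries a phenyl ring with a fluorine on the carbon next to the point of attachment. The products are the open-chain diene `[CH2:8]=[CH:9][C:5](=[CH2:1])c1ccccc1F` and dinitrogen `[N:3]#[N:6]`. C8-C9 rises to a double bond, C5-C1 rises to a double bond, and C9-C5 drops to a single bond. N3 and N6 make up the dinitrogen, and N6-N3 rises to a triple bond. C1 and C8 are the two terminal carbons of the diene. The barriers told here are electronic energies, all at B3LYP-D3(BJ)/def2-SVP; each barrier stands above the reactant at its lowest located minimum; nothing was optimised in a solvent model: the gas-phase geometries are kept, and the energy in such a model is computed on them as they are. For this step a barrier of 11.0 kcal/mol in the gas phase stands beside one of 12.7 kcal/mol in a conductor-like polarizable continuum model of acetonitrile, a shift of +1.7 kcal/mol with the change of medium. Taking the 345 counted steps of the class together, the shift of the barrier has +1.9 kcal/mol as its median and +0.8 kcal/mol to +2.3 kcal/mol as the span of eight in ten; this step, itself counted, lies within that span. For a further step that belongs to this class, the barrier in the gas phase plus 1.9 kcal/mol serves as the estimate of the one in the conductor-like model of acetonitrile, the margin being 1.1 kcal/mol, the farthest that the span runs from its median; what the margin covers is the shift's spread among the counted steps, not a model's error; at 1.1 kcal/mol the margin is over half of the median's 1.9 kcal/mol: the rule says which way the barrier shifts rather than how far. Taking this step as the case, 11.0 kcal/mol plus 1.9 kcal/mol is 12.9 kcal/mol; the barrier computed in the conductor-like model of acetonitrile is 12.7 kcal/mol, so that 0.2 kcal/mol lies between the two, inside the margin; the barrier in the gas phase, left as it is, lies 1.7 kcal/mol from the value computed in the conductor-like model of acetonitrile.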